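As drawn, `C/[N:2]=[C:4](\C)[O:5][c:6]1ccc(-c2ccco2)cc1` has a methyl group on N2, which is doubly bonded to C4. C4 carries a second methyl group and O5, and O5 is bonded to C6 of a benzene ring with a furan ring in the para position. The product is `C[C:4](=[O:5])[N:2](C)[c:6]1ccc(-c2ccco2)cc1`, in which N2 bears the methyl group, C4 and the aryl ring. C6-N2 forms and C6-O5 breaks, while O5-C4 rises to a double bond and C4-N2 drops to a single bond.

The forecaster pictured N2 attacking C6 through an arrangement binding C4, N2, C6 and O5 together. It expected a substitution at an aryl carbon bearing an oxygen leaving group to be intrinsically hard. It reasoned that the furyl group would do nothing to stabilise negative charge in the ring. It thought the nitrogen lone pair a poor nucleophile. These features were thought to push the barrier up. For the energy of the step, the forecaster reasoned that the carbonyl group would be considerably stronger than the imine unit. It expected the amide to gain stabilisation from its nitrogen lone pair. It judged the aryl ring's change of partner from oxygen to nitrogen to be roughly a wash. The forecaster expected the step to be clearly downhill.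

Unless something else is named, an energy here is an electronic energy at ωB97M-V/def2-TZVP on geometries from B3LYP-D3(BJ)/def2-SVP in the gas phase, and a barrier is counted from the reactant at its lowest located minimum. The calculation finds a 40.3 kcal/mol barrier in electronic energy above the reactant at its lowest located minimum at ωB97M-V/def2-TZVP//B3LYP-D3(BJ)/def2-SVP in the gas phase. The blind forecast of 42.0 kcal/mol for the barrier in electronic energy above the reactant at its lowest located minimum at ωB97M-V/def2-TZVP//B3LYP-D3(BJ)/def2-SVP in the gas phase lies 1.7 kcal/mol over the calculated value and counts as a hit. For the step as a whole, the computed figure is a -20.2 kcal/mol reaction energy in electronic energy between the separate, relaxed molecules of the two sides at ωB97M-V/def2-TZVP//B3LYP-D3(BJ)/def2-SVP in the gas phase. On the energy of the whole step, the blind forecast of -16.0 kcal/mol for the reaction energy in electronic energy between the separate, relaxed molecules of the two sides at ωB97M-V/def2-TZVP//B3LYP-D3(BJ)/def2-SVP in the gas phase lies 4.2 kcal/mol over the calculated value.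

The same saddle point can be quoted in other kinds of energy. Zero-point energy enters first, with a 38.7 kcal/mol barrier in electronic energy with zero-point energy above the reactant at its lowest located minimum at ωB97M-V/def2-TZVP//B3LYP-D3(BJ)/def2-SVP in the gas phase. Enthalpy comes next, with a 38.7 kcal/mol barrier in enthalpy above the reactant at its lowest located minimum at ωB97M-V/def2-TZVP//B3LYP-D3(BJ)/def2-SVP in the gas phase. The harmonic treatment of free energy yields a 39.4 kcal/mol barrier in free energy (harmonic, 1 atm) above the reactant at its lowest located minimum at ωB97M-V/def2-TZVP//B3LYP-D3(BJ)/def2-SVP in the gas phase. Its counterpart in the other standard state is a 39.4 kcal/mol barrier in free energy (harmonic, 1 M) above the reactant at its lowest located minimum at ωB97M-V/def2-TZVP//B3LYP-D3(BJ)/def2-SVP in the gas phase.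

The treatment of low modes after Grimme places the entropy of each vibration between that of a harmonic oscillator and that of a free rotor, with softer vibrations lying closer to the rotor, while zero-point energy and enthalpy stay harmonic. This treatment yields a 39.0 kcal/mol barrier in free energy (low modes after Grimme, 1 atm) above the reactant at its lowest located minimum at ωB97M-V/def2-TZVP//B3LYP-D3(BJ)/def2-SVP in the gas phase. In the other standard state it yields a 39.0 kcal/mol barrier in free energy (low modes after Grimme, 1 M) above the reactant at its lowest located minimum at ωB97M-V/def2-TZVP//B3LYP-D3(BJ)/def2-SVP in the gas phase.

The level of theory is the next variable. With the saddle point and the minima on both sides kept as optimised at B3LYP-D3(BJ)/def2-SVP, the barrier in electronic energy above the reactant at its lowest located minimum in the gas phase comes to 40.1 kcal/mol at B3LYP-D3(BJ)/def2-SVP, 42.7 kcal/mol at M06-2X/6-311+G(d,p), 38.1 kcal/mol at PBE0-D3(BJ)/def2-TZVP, 40.5 kcal/mol at ωB97X-D/def2-SVP and 40.3 kcal/mol at ωB97M-V/def2-TZVP. Set against B3LYP-D3(BJ)/def2-SVP, M06-2X/6-311+G(d,p)//B3LYP-D3(BJ)/def2-SVP raises the barrier, counted from the reactant at its lowest located minimum, by 2.6 kcal/mol, both in electronic energy in the gas phase. Likewise, set against B3LYP-D3(BJ)/def2-SVP, PBE0-D3(BJ)/def2-TZVP//B3LYP-D3(BJ)/def2-SVP lowers the barrier, counted from the reactant at its lowest located minimum, by 2.1 kcal/mol, both in electronic energy in the gas phase. Finally among the levels, set against B3LYP-D3(BJ)/def2-SVP, ωB97X-D/def2-SVP//B3LYP-D3(BJ)/def2-SVP moves the barrier, counted from the reactant at its lowest located minimum, by 0.4 kcal/mol, which counts as about the same, both in electronic energy in the gas phase.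

The medium is the last variable. Going from the gas phase to a conductor-like polarizable continuum model of toluene at B3LYP-D3(BJ)/def2-SVP, in electronic energy, lowers the barrier, counted from the reactant at its lowest located minimum, by 1.6 kcal/mol. Likewise, going from the gas phase to the SMD (solvation model based on density) continuum model of toluene at B3LYP-D3(BJ)/def2-SVP, in electronic energy, lowers the barrier, counted from the reactant at its lowest located minimum, by 2.1 kcal/mol. For the second solvent, going from the gas phase to a conductor-like polarizable continuum model of acetonitrile at B3LYP-D3(BJ)/def2-SVP, in electronic energy, lowers the barrier, counted from the reactant at its lowest located minimum, by 3.1 kcal/mol. Last of all, going from the gas phase to the SMD (solvation model based on density) continuum model of acetonitrile at B3LYP-D3(BJ)/def2-SVP, in electronic energy, lowers the barrier, counted from the reactant at its lowest located minimum, by 3.6 kcal/mol.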